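In `C[S@@+:7]([CH2-:1])[CH2:5][CH2:6]c1ncco1>>C[S:7][CH3:1].c1coc([CH:6]=[CH2:5])n1`, H6-C1 has to be made and H6-C6 and C5-S7 have to be broken: which molecules stand on the two sides, and what becomes of the reacting atoms?

As drawn, from left to right, this step is an alpha',beta elimination of a free sulfonium ylide over five centres, the ylide carbon taking the beta hydrogen, giving an alkene and a sulfide.

The reactant `[CH2-:1][S@+:7](C)[CH2:5][CH2:6]c1ncco1` has a sulfur atom, S7, with a formal positive charge, and the methylene carbon C1 on that sulfur has a formal negative charge. S7 also bears a methyl group and C5, the start of a two-carbon chain. C6, the second carbon of that chain, has two hydrogens, one of them H6, and carries an oxazole ring through the ring carbon between nitrogen and oxygen. The oxazole is a five-membered ring with one oxygen and one nitrogen. On the product side, `C[S:7][CH3:1]` is dimethyl sulfide: S7 is uncharged, and C1, with the new H6-C1 bond, is a methyl carbon. The second product, `[CH2:5]=[CH:6]c1ncco1`, is an oxazole with a vinyl group on that same ring carbon. C6 is the vinyl carbon attached to the ring, and C5 is the terminal methylene. With H6 gone from C6 and S7 gone from C5, C6-C5 rises to a double bond. Both products are neutral molecules, and neither has a formal charge on any atom.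

Each reaction energy is the difference between the separate, relaxed molecules of the two sides: what the product side has, less what the reactant side has; the level is B3LYP-D3(BJ)/def2-SVP in the gas phase, for geometries and harmonic frequencies too; the class is one in which one molecule becomes two; free energies are for ideal gases at 298.15 K, each species at 1 atm. This step's reaction energy is -32.2 kcal/mol in electronic energy and -45.2 kcal/mol in free energy: a correction of -13.0 kcal/mol. The entropy term alone comes to -12.0 kcal/mol: two molecules move and turn freely where one did, and what was vibration is now free motion; the rest of the correction, -1.0 kcal/mol, is zero-point energy and thermal enthalpy. For the 8,144 computed steps of whatever class in which one molecule becomes two, the largest with 24 non-hydrogen atoms, the middle one of the corrections is -15.1 kcal/mol; four in five stay between -17.1 kcal/mol and -13.3 kcal/mol; a step of an unknown class can go by this: take 15.1 kcal/mol off its electronic reaction energy, give or take 2.0 kcal/mol. The margin is too narrow for some kinds of splitting, though, which take off about 18 kcal/mol. Set apart as this class, 50 counted steps show a median correction of -12.9 kcal/mol, with -13.6 kcal/mol to -11.8 kcal/mol for four in five; this step lies inside that range. With the class known, take 12.9 kcal/mol off a further step's electronic reaction energy to get the one in free energy, with a margin of 1.1 kcal/mol, that range's farthest reach from its median; the two margins come from how far the corrections scatter; the error of the level itself is in neither. The coarser rule, worked on this step, gives -47.3 kcal/mol where the calculation has -45.2 kcal/mol: 2.1 kcal/mol apart, outside the coarser rule's margin of 2.0 kcal/mol. With the class known, -32.2 kcal/mol less 12.9 kcal/mol comes to -45.1 kcal/mol, which leaves 0.1 kcal/mol to the computed -45.2 kcal/mol, inside the class's margin of 1.1 kcal/mol; the nearer estimate is the class's.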